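Read from `C[C:4]#[N+:3][N-:1]/[C:6](C)=[N:2]/C1CCCC1>>C[c:4]1[n:3][n:1][c:6](C)[n:2]1C1CCCC1`, the bond to be made is C4-N2, and what is given up elsewhere is drawn bond order.

The step drawn here, read from left to right, is a ring closure of an N-imidoyl nitrile imine to a 4H-1,2,4-triazole.

The left-hand molecule is an open chain apart from its cyclopentyl group, with a triple bond C4-N3 at one end and a double bond C6-N2 at the other. It is drawn with formal charges, positive on N3 and negative on N1. The right-hand molecule carries no formal charge on any atom and holds a new five-membered ring of three nitrogen atoms and two carbon atoms. The two molecules are isomers: each side is a single molecule made of the same atoms. The new bond C4-N2 closes that ring by joining the two ends of the chain, the nitrile carbon C4 to the imine nitrogen N2. C4-N3, triple on the left, is a double bond on the right. C6-N2 drops to a single bond, and N1-C6 rises to a double bond. At the reacting atoms, C4 carries a methyl group, N2 carries a cyclopentyl group, and C6 carries a second methyl group.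

Energies, geometries and harmonic frequencies alike come from B3LYP-D3(BJ)/def2-SVP, gas phase; both reaction energies are differences between the reactant and the product, each at its lowest located minimum, product side less reactant side; in this class one molecule becomes another. This step has an electronic reaction energy of -55.6 kcal/mol; with zero-point energy it stands at -52.5 kcal/mol: a correction of +3.1 kcal/mol. Zero-point energy is what vibrations hold even at absolute zero; as many molecules leave as entered, and what changes is how stiff the vibrations are. Over 14,077 computed steps of every class in which one molecule becomes another (up to 26 non-hydrogen atoms), the median correction is 0.0 kcal/mol, four in five from -0.9 kcal/mol to +1.8 kcal/mol; for a step whose class is not counted, that gives: the electronic reaction energy as it stands, margin 1.8 kcal/mol. Among 33 counted steps of this class the median correction is +2.3 kcal/mol; +2.1 kcal/mol to +2.9 kcal/mol holds four in five; this step's own correction lies over that range. To estimate the reaction energy with zero-point energy of a further step of this class, add 2.3 kcal/mol to its electronic reaction energy and allow 0.6 kcal/mol, as far as that range reaches from the median; such a margin covers the correction alone and says nothing of how accurate either reaction energy is. Here the rule by the count of molecules leaves -55.6 kcal/mol as it stands, and the calculation gives -52.5 kcal/mol: a gap of 3.1 kcal/mol, outside that rule's margin of 1.8 kcal/mol. By the class's rule the estimate is -55.6 kcal/mol plus 2.3 kcal/mol, or -53.3 kcal/mol: a gap of 0.8 kcal/mol to the computed -52.5 kcal/mol, outside that rule's margin of 0.6 kcal/mol; on this step the class's rule is the closer of the two.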